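`Fc1cccc([C:8]#[N+:9][O-:6])c1.COC(=O)[C:3]#[C:2]C(F)(F)F`

Five atoms make up the ring in which everything happens here: C8, N9 and O6 from one partner, C3 and C2 from the other. The first partner is `Fc1cccc([C:8]#[N+:9][O-:6])c1`, a linear unit of carbon, nitrogen and oxygen hanging on a fluorinated phenyl ring, with the formal positive charge on N9 and the negative one on O6. The second is `COC(=O)[C:3]#[C:2]C(F)(F)F`, an alkyne that carries the methyl ester group on C3 and the trifluoromethyl group on C2. The product is `COC(=O)[c:3]1[c:8](-c2cccc(F)c2)[n:9][o:6][c:2]1C(F)(F)F`.

Reading the drawings against each other gives the list of changes. C8-C3 forms, which places the aryl-bearing carbon next to the ester-bearing one. O6-C2 forms, which ties the oxygen to the carbon that holds the trifluoromethyl group. Two bonds form, and no bond breaks outright. Inside the dipole, the triple bond C8-N9 is drawn in the product as part of the new heterocycle, and the same is true of the alkyne bond C3-C2.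

That leaves a few things open. Where do the atoms stand at the start of the stretch in which the bonds change? How high is the climb, and where along that stretch does the top sit? Which of the two new bonds has come further at the top? Does the path pass through any resting place between the partners and the ring?

Two conventions are needed for the walk along the path. On energies: unless something else is named, an energy here is an electronic energy at B3LYP-D3(BJ)/def2-SVP in the gas phase, and a barrier is counted from the complex of the two partners. On the electronic bookkeeping: charges are IAO charges and bond orders are Wiberg bond orders in the IAO basis.

The place to begin is the reactant end, with an eye on the two gaps that have to close, carbon to carbon and oxygen to carbon. In the computed path, at 1% of the stretch of the path in which the bonds change the electronic energy at B3LYP-D3(BJ)/def2-SVP in the gas phase is 8.6 kcal/mol above the complex of the two partners, with C8-C3 at 2.61 Å (bond order 0.05), O6-C2 at 2.40 Å (0.09).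

The next thing to look for is the top of the hill. The calculation locates it plainly: the transition state lies at 29% of the stretch of the path in which the bonds change. In terms of bond progress, judged by how far the bond changes have come, the transition state is early. The height of that point comes out as a 13.2 kcal/mol barrier in electronic energy above the complex of the two partners at B3LYP-D3(BJ)/def2-SVP in the gas phase. On the same geometry, a second method gives a 14.1 kcal/mol barrier in electronic energy above the complex of the two partners at ωB97M-V/def2-TZVP//B3LYP-D3(BJ)/def2-SVP in the gas phase.

Now the two new bonds against each other. According to the bond orders, at the transition state, O6-C2 and C8-C3 are about equally far along. Further on, C8-C3 reaches half of its change at 54% of the stretch of the path in which the bonds change, and O6-C2 reaches half of its change at 57% of that stretch.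

As for a resting place on the way, the path has a single stage.

What remains is the product end, where the same two contacts and the energy are worth one more look. Close to the finished ring, at 96% of the stretch of the path in which the bonds change the electronic energy at B3LYP-D3(BJ)/def2-SVP in the gas phase is 48.9 kcal/mol below the complex of the two partners, with C8-C3 at 1.51 Å (bond order 1.13), O6-C2 at 1.43 Å (1.06).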